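Start with what the forecaster could see: the structures, the bonds that change, the level and the medium of the calculation, and the question asked. What could it not see? Any number from the calculation, so no energy, no length and no bond order. You begin from the same place. Write the step down as drawn: `CC[S@:4]([CH2:2][CH3:7])=[N:8]C(C)=O>>[CH2:7]=[CH2:2].CC[S:4][NH:8]C(C)=O`.

Now read that drawing with me. S4 carries two ethyl groups and a double bond to N8, and N8 carries an acetyl group. In one of the ethyl groups, C2 is bonded to S4 and C7 is the methyl carbon that holds H7. Which bonds must change? The H7-C7 bond breaks, the C2-S4 bond breaks, and the H7-N8 bond forms, while C7-C2 rises to a double bond. On the right of the arrow you find two molecules. C2 and C7 leave as `C=C`, and everything else remains as `CC[S:4][NH:8]C(C)=O`, with S4 now singly bonded to N8.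

As drawn, from left to right, this step is a syn elimination of a sulfilimine over five centres, the nitrogen taking the beta hydrogen, giving an alkene and a sulfenamide.

What should set the height of the barrier? The forecaster reasoned that the acetyl group would make N8 a less eager base because its carbonyl would delocalize the nitrogen lone pair. It thought that the plain methyl carbon C7 would offer no extra acidity. It argued that the unbranched C2 would bring no help either. On the other side of the balance, the forecaster reasoned that the C2-S4 bond would be long and weak, and that sulfur would gladly drop from its tetravalent state to a divalent one. Out of that balance the forecaster inferred a single figure for the barrier.

And the geometry? The forecaster pictured H7 roughly midway between C7 and N8. It expected H7 to stand somewhat further from C7 than from N8, with H7-C7 stretched and H7-N8 already contracted. The forecaster concluded that the transition state would be balanced between reactant and product, with C2-S4 partly broken and C7-C2 partly shortened.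

Now the calculation, and the energy comes first. Unless the sentence names something else, read every energy as enthalpy at ωB97M-V/def2-TZVP on geometries from B3LYP-D3(BJ)/def2-SVP in the gas phase and every barrier as measured from the minimum at the reactant end of the path.

How high is the climb? The calculation gives a barrier of 30.1 kcal/mol above the minimum at the reactant end of the path, in enthalpy at ωB97M-V/def2-TZVP//B3LYP-D3(BJ)/def2-SVP in the gas phase.

The blind forecast of 26.0 kcal/mol for the barrier in enthalpy above the minimum at the reactant end of the path at ωB97M-V/def2-TZVP//B3LYP-D3(BJ)/def2-SVP in the gas phase was 4.1 kcal/mol too low.

The overall balance of the step is a reaction energy of -2.0 kcal/mol between the minima at the two ends of the path, in enthalpy at ωB97M-V/def2-TZVP//B3LYP-D3(BJ)/def2-SVP in the gas phase. The path runs in one stage.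

Next, take the bonds at the hydrogen one at a time. For the breaking bond, the optimised structures show an H7-C7 distance of 1.10 Å at the reactant end of the path and an H7-C7 distance of 1.30 Å at the transition state. The forecast of 1.38 Å for H7-C7 was 0.08 Å too long, which counts as a hit.

Turn to the other side of the hydrogen. For the forming bond, the computed path has an H7-N8 distance of 1.02 Å at the product end of the path, set against an H7-N8 distance of 1.41 Å at the transition state. The forecast of 1.30 Å for H7-N8 was 0.11 Å too short. The guess that H7 would stand further from C7 than from N8 does not hold: at the transition state it is nearer to C7.

What about the bond to sulfur? It runs from a C2-S4 distance of 1.83 Å at the reactant end of the path to a C2-S4 distance of 2.36 Å at the transition state.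

Now look at the motion across the top of the barrier. The transition state carries a single imaginary frequency of 955i cm-1. What moves in that mode? Of the stretching of the three forming and breaking bonds in the imaginary mode, H7-N8 makes up 54%, and of the stretching of the three forming and breaking bonds in the imaginary mode, H7-C7 makes up 45%. Of the stretching of the three forming and breaking bonds in the imaginary mode, C2-S4 makes up 1%.

How far along is each bond, and where has the charge gone? To answer that, fix the scale: bond orders are Wiberg bond orders in the IAO basis and charges are IAO charges, at B3LYP-D3(BJ)/def2-SVP.

Follow two atoms first. The sulfur S4 has 0.84 e on S4 at the reactant end of the path, and then 0.53 e on S4 at the transition state. The nitrogen N8 has -0.69 e on N8 at the reactant end of the path, and then -0.55 e on N8 at the transition state.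

Now the bonds themselves. The two partners of the hydrogen show a bond order of 0.37 for H7-N8 and a bond order of 0.53 for H7-C7. The two bonds between heavier atoms show a bond order of 0.49 for C2-S4 and a bond order of 1.35 for C7-C2. H7-C7 and H7-N8 are about equally far along at the transition state, and along the path H7-C7 and H7-N8 change together.

Put those orders on a scale from one end of the path to the other. H7-N8 stands at 42% of its change in bond order at the transition state, and H7-C7 stands at 44% of its change in bond order. C2-S4 stands at 49% of its change in bond order. On average the three forming and breaking bonds stand at 45% of their change in bond order.

The blind forecast that the transition state would be central holds: the transition state is central.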